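Look at the ring of the reactant, `C[Si](C)(C)O[C:4]1=[CH:10][C:1](=[O:2])[C:5](=[O:3])[N:7]1C`, and read off what sits on it. N7 carries a methyl group and is bonded to C4 and C5. C4 carries a trimethylsilyloxy group and has a double bond to C10, which bears the one hydrogen on the ring. What are C1 and C5? Both are carbonyl carbons, with O2 on C1 and O3 on C5, and they are bonded to each other. That makes a five-membered ring of C4, C10, C1, C5 and N7, with C5 between N7 and C1.

Here is the whole reaction as drawn: `C[Si](C)(C)O[C:4]1=[CH:10][C:1](=[O:2])[C:5](=[O:3])[N:7]1C>>C[Si](C)(C)O/[C:4](=[N:7]\C)[CH:10]=[C:1]=[O:2].[C-:5]#[O+:3]`. As drawn, from left to right, this step is a loss of carbon monoxide from a pyrrole-2,3-dione to an imidoylketene.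

Which atoms leave? C5 and O3 do. Two bonds break to set them free: N7-C5 and C5-C1. What does C5 bear on the product side? It bears O3 alone, in carbon monoxide, drawn with a triple bond, a formal negative charge on C5 and a formal positive charge on O3.

And what becomes of the other four ring atoms? They now form an open chain. At one end, N7-C4 rises to a double bond, with the methyl group on N7 and the trimethylsilyloxy group on C4. At the other end, C1-C10 rises to a double bond, so C1 has two double bonds, one to C10 and one to O2. Between these two new double bonds, C10-C4 drops to a single bond, and C10 bears its hydrogen.

Both barriers count from the reactant at its lowest located minimum, at B3LYP-D3(BJ)/def2-SVP, with geometries and harmonic frequencies of that level, as an ideal gas at 298.15 K and 1 atm; in this class one molecule passes through the saddle point. From electronic to Gibbs free energy a barrier adds three changes: zero-point energy, thermal enthalpy, and entropy times minus the temperature. 44.8 kcal/mol in electronic energy, 39.0 kcal/mol in free energy: a correction of -5.8 kcal/mol. One molecule keeps its translation and nearly all its rotation: the entropy term alone comes to -3.1 kcal/mol. Over 176 counted reactions of the class: a median of -4.8 kcal/mol, -5.5 kcal/mol to -4.2 kcal/mol for four in five; here it lies under that range. What to try on a further reaction of the class: take off 4.8 kcal/mol, allow a margin of 0.7 kcal/mol; at least four cases in five stayed inside that. For this reaction the median correction gives 40.0 kcal/mol, the computed barrier 39.0 kcal/mol: a gap of 1.0 kcal/mol, outside the margin.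

How often such an estimate holds was counted on some computed cases of the class; for further cases it may hold less often.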